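Exam question: for the step `CC(=O)O[C:1]1=[C:5](Cl)[C:3](=O)[C:8](=[O:6])[N:7]1C>>CC(=O)O/[C:1]([C:5](Cl)=[C:3]=O)=[N:7]\C.[C-:8]#[O+:6]`, which bonds change, where does the transition state lie, and what does the step cost in energy?

Answer. Start with the groups on the reacting atoms, as drawn. The ring has five members. C1 carries the acetoxy group and is bonded to N7, which carries the methyl group. C5, the neighbour of C1, carries the chlorine. C3 is a ring carbonyl carbon next to C5. C8 is a second ring carbonyl carbon, with O6 on it, and it sits between C3 and N7.

As drawn, from left to right, this step is a loss of carbon monoxide from a pyrrole-2,3-dione to an imidoylketene.

Reading the drawing, N7-C8 and C8-C3 break, so C8 leaves the ring with O6 as carbon monoxide. In the open chain N7-C1 rises to a double bond, C3-C5 rises to a double bond, and C5-C1 drops to a single bond; in the carbon monoxide C8-O6 rises to a triple bond.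

From the structures, the forecaster reasoned that C8-C3 should be the weak bond because it joins two carbonyl carbons. The forecaster judged the amide bond N7-C8 to be the stronger one, able to resist until the nitrogen lone pair turned toward N7-C1. It reasoned that C8-C3 would stretch first and N7-C8 would lengthen afterward. The forecaster pictured a path in two stages through one saddle. Since both bonds had to give way, the forecaster expected a transition state lying late on the path. The forecaster guessed a value for the barrier on the same grounds.

Now to the path. Here the level is B3LYP-D3(BJ)/def2-SVP in the gas phase, energies are told in electronic energy and a barrier is measured from the minimum at the reactant end of the path, save where something else is named. Bond orders are Wiberg bond orders in the IAO basis.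

For N7-C8 and C8-C3, at 1% of the stretch of the path in which the bonds change, the electronic energy at B3LYP-D3(BJ)/def2-SVP in the gas phase is 7.5 kcal/mol above the minimum at the reactant end of the path, with N7-C8 at 1.44 Å (bond order 1.05), C8-C3 at 1.68 Å (0.79).

Where does the transition state lie? The transition state lies at 61% of the stretch of the path in which the bonds change. On its position in terms of bond order, the blind forecast that the transition state would be late holds: at the transition state the two breaking bonds stand, on average, at 76% of their change in bond order; under 40% counts as early and over 60% as late, so it is late; the per cent of the stretch measures something else, the place on the way.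

How many stages does the path have? The blind forecast that the path would run in two stages does not hold: the path has a single stage.

Do N7-C8 and C8-C3 change together or one after the other? The forecast that C8-C3 would change before N7-C8 along the path stays open: the calculation does not settle it.

Next comes the height of the saddle. The climb comes out as a 41.3 kcal/mol barrier above the minimum at the reactant end of the path, in electronic energy at ωB97M-V/def2-TZVP//B3LYP-D3(BJ)/def2-SVP in the gas phase. For the path itself the calculation finds a 43.5 kcal/mol barrier above the minimum at the reactant end of the path, in electronic energy at B3LYP-D3(BJ)/def2-SVP in the gas phase. The blind forecast of 38.0 kcal/mol for the barrier in electronic energy above the minimum at the reactant end of the path at B3LYP-D3(BJ)/def2-SVP in the gas phase lies 5.5 kcal/mol under the calculated value.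

On the product side of the saddle, for N7-C8 and C8-C3, at 98% of the stretch of the path in which the bonds change, the electronic energy at B3LYP-D3(BJ)/def2-SVP in the gas phase is 40.4 kcal/mol above the minimum at the reactant end of the path, with N7-C8 at 2.55 Å (bond order 0.09), C8-C3 at 2.73 Å (0.04). At 98% of that stretch the path is not yet at its end: the energy there lies 5.1 kcal/mol above the minimum at the product end of the path. The calculation gives a 35.3 kcal/mol reaction energy between the minima at the two ends of the path, in electronic energy at B3LYP-D3(BJ)/def2-SVP in the gas phase. With the geometries unchanged, a better level, ωB97M-V/def2-TZVP, gives this step a reaction energy of +27.3 kcal/mol.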